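The first thought on seeing `c1ccc([C:2]#[N+:5][CH2-:9])cc1.c1cncc([C:4]#[CH:8])c1>>c1ccc([C:2]2=[N:5][CH2:9][CH:8]=[C:4]2c2cccnc2)cc1` would be that the methylene end C9 should attack the terminal alkyne carbon C8. As drawn, from left to right, this step is a 1,3-dipolar cycloaddition of a nitrile ylide to an alkyne. Partner A is `[CH2-:9][N+:5]#[C:2]c1ccccc1`, which bears C2, N5 and C9, and partner B is `[CH:8]#[C:4]c1cccnc1`, which bears C4 and C8. The drawn structures fix the atoms involved. N5 stands between C2 and C9, C2 carries the phenyl ring, and C9 is a methylene carbon with a formal negative charge beside the positive N5. C4 carries the pyridyl ring, and C8 is the unsubstituted end of the alkyne. The product is a five-membered ring containing one nitrogen. The new bonds C2-C4 and C9-C8 close that ring.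

The forecaster reasoned that partner A had a high-lying occupied orbital with its largest lobe on C9, but was probably mistaken about that lobe, which in such a nitrile ylide usually lies on the nitrile carbon, C2. It reasoned that the pyridyl ring would polarise the lowest empty orbital of partner B toward C8. The forecaster expected C9-C8 to be well advanced at the transition state and expected C2-C4 to lag behind it. It guessed a definite length for each of the two bonds. The forecaster judged partner A to be reactive and its orbital gap to partner B to be small. Those two features should make the electronic barrier low. Bringing two molecules together should then add a free-energy penalty on top of it. The forecaster concluded that a low electronic barrier and a strongly exothermic ring closure would mean long forming bonds and an early transition state.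

The calculation locates a transition state with a single imaginary frequency of 353i cm-1. Its geometry has C9-C8 at 2.40 Å at the transition state. Concerning this bond, the forecast of 2.20 Å for C9-C8 turned out 0.20 Å too short. The second forming bond appears as C2-C4 at 2.56 Å. The forecast of 2.65 Å for C2-C4 turned out 0.09 Å too long, which counts as a hit. For comparison, the finished ring has C9-C8 at 1.50 Å at the product end of the path and C2-C4 at 1.50 Å.

Lengths alone leave open how far the bonding has moved along the path. Charges are IAO charges and bond orders are Wiberg bond orders in the IAO basis, at B3LYP-D3(BJ)/def2-SVP. The optimised structure has C9-C8 with a bond order of 0.24 at the transition state and C2-C4 with a bond order of 0.13. Among the bonds already present in the reactants, it has C4-C8 with a bond order of 2.59 and C9-N5 with a bond order of 1.38. Along the path the bonds change in one stage. Progress can be read bond by bond: C9-C8 stands at 23% of its change in bond order at the transition state, while C2-C4 stands at 13% of its change in bond order. Along the path C2-C4 lags behind C9-C8. In the motion across the saddle, of the stretching of the two forming bonds in the imaginary mode, C9-C8 makes up 73%. On average the two forming bonds stand at 18% of their change in bond order at the transition state. As for the position of the transition state on the path, the blind forecast that the transition state would be early holds: the transition state is early.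

The frontier orbitals of the separate molecules come next. Partner A has the HOMO of partner A at -5.4 eV at B3LYP-D3(BJ)/def2-SVP and the LUMO of partner A at -1.6 eV at B3LYP-D3(BJ)/def2-SVP. Partner B has the HOMO of partner B at -6.9 eV at B3LYP-D3(BJ)/def2-SVP and the LUMO of partner B at -1.5 eV at B3LYP-D3(BJ)/def2-SVP. Pairing these orbitals across the two molecules, the gap from the HOMO of partner B to the LUMO of partner A at B3LYP-D3(BJ)/def2-SVP, 5.3 eV, is larger than the gap from the HOMO of partner A to the LUMO of partner B at B3LYP-D3(BJ)/def2-SVP, 4.0 eV. The two partners also exchange charge on the way up: partner A has given up 0.16 e of charge at the transition state, and partner B has taken up 0.16 e of charge at the transition state. At the level of single atoms, the path has C2 with a charge of -0.09 e at the reactant end of the path and C2 with a charge of 0.11 e at the transition state. It also has C4 with a charge of -0.02 e at the reactant end of the path and C4 with a charge of -0.07 e at the transition state.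

What remains is the energy of the step. Here the level is ωB97M-V/def2-TZVP//B3LYP-D3(BJ)/def2-SVP in the gas phase, energies are told in free energy (harmonic, 1 M) and a barrier is measured from the separated molecules, save where something else is named. Over the whole step, the calculation gives a -77.5 kcal/mol reaction energy at ωB97M-V/def2-TZVP//B3LYP-D3(BJ)/def2-SVP in the gas phase, in free energy (harmonic, 1 M), between the separate, relaxed molecules of the two sides. The cost of reaching the transition state can be split between the two partners and their contact. The electronic distortion energy of partner B at B3LYP-D3(BJ)/def2-SVP in the gas phase, 5.1 kcal/mol, is smaller than that of partner A, 13.1 kcal/mol. The 13.1 kcal/mol of electronic energy to distort partner A, the 5.1 kcal/mol of electronic energy to distort partner B and the electronic interaction energy of -15.5 kcal/mol between them add up to the barrier of 2.7 kcal/mol in electronic energy above the separated molecules at B3LYP-D3(BJ)/def2-SVP in the gas phase. In free energy, the step has an 18.7 kcal/mol barrier at ωB97M-V/def2-TZVP//B3LYP-D3(BJ)/def2-SVP in the gas phase, in free energy (harmonic, 1 M), above the separated molecules. On this barrier, the blind forecast of 21.0 kcal/mol for the barrier in free energy (harmonic, 1 M) above the separated molecules at ωB97M-V/def2-TZVP//B3LYP-D3(BJ)/def2-SVP in the gas phase turned out 2.3 kcal/mol too high.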